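On seeing `C=[CH:3]C.[H]/N=[C:5](\C)[O:7]C>>C[OH:7].[H]/N=[C:5](\C)[C:3](=C)C`, the forecaster thought of a group exchange across a ring of four atoms. Partner A is `C=[CH:3]C`, which bears C3 and H3, and partner B is `[H]/N=[C:5](\C)[O:7]C`, which bears C5 and O7.

The drawn structures fix the atoms involved. C3 carries a methyl group, a methylene end through its double bond, and H3. C5 carries a methyl group, the nitrogen through its double bond, and O7, which bears the other methyl group. The bonds C5-C3 and O7-H3 form, while C3-H3 and C5-O7 break. C3, H3, O7 and C5 make up the ring of the transition state.

How high should the climb be? The forecaster reasoned that two bonds breaking and two forming across one small ring would be electronically unfavourable. It reasoned that the orbitals could not overlap in phase all the way round. The forecaster thought that C3-H3 would resist, since a vinylic bond should be among the strongest carbon-hydrogen bonds. It expected that C5-O7 would cost more to cleave than an ordinary ether bond, since the oxygen lone pair should donate into the carbon-nitrogen double bond. The forecaster judged that neither C5 nor C3 would supply a polar push to soften the barrier. The forecaster inferred a figure for the barrier from these points.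

And the look of the saddle point? The forecaster assumed that all four bonds would be partly made there. It expected C5-C3 to be still long and O7-H3 to be partly formed, with a length guessed for each. The forecaster concluded that the transition state would be central on the path.

Is there an intermediate on the way? The path runs in one stage, and the saddle point carries a single imaginary frequency of 1588i cm-1.

Where do the forming bonds stand? The optimised structure has C5-C3 measuring 2.00 Å at the transition state. The forecast of 2.15 Å for C5-C3 was 0.15 Å too long, which counts as a hit. The finished bond has C5-C3 measuring 1.50 Å at the product end of the path.

The same structure has O7-H3 measuring 1.21 Å at the transition state. The forecast of 1.30 Å for O7-H3 was 0.09 Å too long, which counts as a hit. The finished bond has O7-H3 measuring 0.97 Å at the product end of the path.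

What of the bonds that break? They start from C3-H3 measuring 1.10 Å at the reactant end of the path and C5-O7 measuring 1.35 Å. At the saddle point the pair shows C3-H3 measuring 1.39 Å at the transition state and C5-O7 measuring 1.77 Å.

What moves in the imaginary mode? Of the stretching of the four forming and breaking bonds in the imaginary mode, C3-H3 makes up 52%. Beside it, of the stretching of the four forming and breaking bonds in the imaginary mode, O7-H3 makes up 46%. The heavy-atom bonds come next: of the stretching of the four forming and breaking bonds in the imaginary mode, C5-C3 makes up 1%, and of the stretching of the four forming and breaking bonds in the imaginary mode, C5-O7 makes up 1%.

Charge shifts around the ring as well. By bond order is meant the Wiberg bond order in the IAO basis, by charge the IAO charge, at B3LYP-D3(BJ)/def2-SVP. The hydrogen in transit has 0.13 e on H3 at the reactant end of the path and 0.29 e on H3 at the transition state. The oxygen that receives it has -0.33 e on O7 at the reactant end of the path and -0.44 e on O7 at the transition state. Between the two molecules, partner A has given up 0.12 e of charge at the transition state, and partner B has taken up 0.12 e of charge at the transition state.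

How far has each bond come? Among the forming bonds, the bond order of C5-C3 at the transition state, 0.42, and that of O7-H3, 0.41, are about the same. Among the breaking bonds, the bond order of C3-H3 at the transition state, 0.37, is smaller than that of C5-O7, 0.51. In terms of progress, C5-C3 stands at 41% of its change in bond order at the transition state, and C3-H3 stands at 61% of its change in bond order. Accordingly, at the transition state, C5-C3 is less advanced than C3-H3. On the oxygen side, O7-H3 stands at 48% of its change in bond order at the transition state, and C5-O7 stands at 52% of its change in bond order. There, C5-O7 and O7-H3 are about equally far along at the transition state, and along the path C5-O7 and O7-H3 change together. Over the whole ring, the four forming and breaking bonds have made 51% of their change in bond order on average at the transition state. The blind forecast that the transition state would be central holds: the transition state is central.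

What does all this cost? Unless something else is named, an energy here is an electronic energy at ωB97M-V/def2-TZVP on geometries from B3LYP-D3(BJ)/def2-SVP in the gas phase, and a barrier is counted from the separated molecules. The two partners pay unequally for their new shapes: the electronic distortion energy of partner A at B3LYP-D3(BJ)/def2-SVP in the gas phase, 27.5 kcal/mol, is smaller than that of partner B, 49.5 kcal/mol. The 27.5 kcal/mol of electronic energy to distort partner A, the 49.5 kcal/mol of electronic energy to distort partner B and the electronic interaction energy of 1.3 kcal/mol between them add up to the barrier of 78.3 kcal/mol in electronic energy above the separated molecules at B3LYP-D3(BJ)/def2-SVP in the gas phase.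

Across the whole step the calculation has a 5.1 kcal/mol reaction energy in electronic energy between the separate, relaxed molecules of the two sides at ωB97M-V/def2-TZVP//B3LYP-D3(BJ)/def2-SVP in the gas phase.

The climb itself comes out as a barrier in electronic energy above the separated molecules at ωB97M-V/def2-TZVP//B3LYP-D3(BJ)/def2-SVP in the gas phase that comes to 85.9 kcal/mol. The blind forecast of 82.0 kcal/mol for the barrier in electronic energy above the separated molecules at ωB97M-V/def2-TZVP//B3LYP-D3(BJ)/def2-SVP in the gas phase was 3.9 kcal/mol too low.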